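Start with what sits on and next to the reacting atoms in `[CH3:7][OH:3].C1COC([CH:9]=[O:1])O1>>[CH2:7]=[O:3].C1COC([CH2:9][OH:1])O1`. The step drawn here, read from left to right, is an uncatalysed transfer of two hydrogens from an alcohol to a carbonyl group. Which molecule is which? On the left you have methanol, `[CH3:7][OH:3]`. Its carbon, C7, carries three hydrogens, H7 among them, and is bonded to O3, and O3 carries H3. C7 has no carbon neighbour at all. The partner, `[O:1]=[CH:9]C1OCCO1`, is an aldehyde: its carbonyl carbon C9 is double-bonded to O1 and carries one hydrogen of its own. And what stands next to C9? A ring carbon that bears two oxygens and one hydrogen. Walk round that ring and you count five atoms: this carbon, an oxygen, two methylene carbons, and the second oxygen. So C9 hangs on an acetal carbon, and O1 is the one oxygen outside the ring.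

Now, what has to change? Follow each named hydrogen in turn. H7 passes from carbon to carbon: H7-C7 breaks and H7-C9 forms. H3 passes from oxygen to oxygen: O3-H3 breaks and H3-O1 forms. C7-O3 rises to a double bond, and C9-O1 drops to a single bond. Does the ring take part? None of its bonds stands among these changes as drawn. On the right you find formaldehyde, `C=O`, and the alcohol `[OH:1][CH2:9]C1OCCO1`, where C9 is a methylene carbon between the ring and a new hydroxyl group.

Electronic energies in the gas phase, barriers from the separated molecules; both levels on geometries from B3LYP-D3(BJ)/def2-SVP. From B3LYP/def2-SVP to B3LYP-D3(BJ)/def2-SVP this step's barrier goes from 22.6 kcal/mol to 19.2 kcal/mol: by -3.4 kcal/mol. The 123 steps of its class computed alike show -4.9 kcal/mol in the median for that change, eight of ten between -6.3 kcal/mol and -3.9 kcal/mol: this step lies over the upper end of that span. What to allow for on a next step of this class computed alike: 1.4 kcal/mol around the barrier at B3LYP/def2-SVP with the class's median added, as in eight of ten or more of these steps. On this step itself 22.6 kcal/mol with the median added gives 17.7 kcal/mol, 1.5 kcal/mol from the 19.2 kcal/mol at B3LYP-D3(BJ)/def2-SVP: outside that allowance; with nothing added the two barriers lie 3.4 kcal/mol apart; this step is itself among the 123 steps counted. On the same geometries the more reliable ωB97M-V/def2-TZVP gives this step a barrier of 28.2 kcal/mol.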